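Before trusting any barrier, look at what is drawn: `COC(=O)C[C:4]#[N+:8][S-:6].CO[CH:2]=[CH2:3]>>COC(=O)C[C:4]1=[N:8][S:6][C@@H:2](OC)[CH2:3]1`. C4 carries a methylene group that links it to a methyl ester group, and C4 is triply bonded to N8, which bears a formal positive charge. S6 sits on N8 and bears a formal negative charge. In the partner, C2 carries a methoxy group, and C3 is a bare methylene end. Across the arrow, C4-C3 and S6-C2 form, C4-N8 drops to a double bond, and C3-C2 drops to a single bond. The product holds a five-membered ring.

The step drawn here, read from left to right, is a 1,3-dipolar cycloaddition of a nitrile sulfide to an alkene.

How high is the pass between these two ends? And which of several defensible figures has a claim to be called the barrier? A sceptic has to ask what kind of energy each figure is, and what was left in or out.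

Unless something else is named, an energy here is an electronic energy at ωB97M-V/def2-TZVP on geometries from B3LYP-D3(BJ)/def2-SVP in the gas phase, and a barrier is counted from the separated molecules.

The starting figure from the calculation is a barrier in electronic energy above the separated molecules at ωB97M-V/def2-TZVP//B3LYP-D3(BJ)/def2-SVP in the gas phase that comes to 7.7 kcal/mol. What happens once the vibrations bring their zero-point energy? With that term included, the result is a barrier in electronic energy with zero-point energy above the separated molecules at ωB97M-V/def2-TZVP//B3LYP-D3(BJ)/def2-SVP in the gas phase that comes to 8.5 kcal/mol. Enthalpy is the next kind to ask about, and for it the computed result is a barrier in enthalpy above the separated molecules at ωB97M-V/def2-TZVP//B3LYP-D3(BJ)/def2-SVP in the gas phase that comes to 8.2 kcal/mol.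

What does free energy say? Here the calculation has a barrier in free energy (harmonic, 1 atm) above the separated molecules at ωB97M-V/def2-TZVP//B3LYP-D3(BJ)/def2-SVP in the gas phase that comes to 20.6 kcal/mol. The same move can be followed on the geometry method alone, where going from electronic energy to free energy (harmonic, 1 atm) at B3LYP-D3(BJ)/def2-SVP in the gas phase raises the barrier, counted from the separated molecules, by 12.9 kcal/mol.

How much hangs on the treatment of the low modes? Handled the other way, they give a barrier in free energy (low modes after Grimme, 1 atm) above the separated molecules at ωB97M-V/def2-TZVP//B3LYP-D3(BJ)/def2-SVP in the gas phase that comes to 21.4 kcal/mol.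

One choice is still open. The standard state of a free energy for dissolved molecules is the fixed concentration at which each species is counted. On that reference, the harmonic treatment gives a barrier in free energy (harmonic, 1 M) above the separated molecules at ωB97M-V/def2-TZVP//B3LYP-D3(BJ)/def2-SVP in the gas phase that comes to 18.7 kcal/mol. The low-mode treatment, on the same reference, gives a barrier in free energy (low modes after Grimme, 1 M) above the separated molecules at ωB97M-V/def2-TZVP//B3LYP-D3(BJ)/def2-SVP in the gas phase that comes to 19.5 kcal/mol.

Where does the step lead? The geometry method has a reaction energy of -35.1 kcal/mol in electronic energy between the minima at the two ends of the path at B3LYP-D3(BJ)/def2-SVP in the gas phase. The step has a reaction energy of -45.0 kcal/mol in electronic energy between the minima at the two ends of the path at ωB97M-V/def2-TZVP//B3LYP-D3(BJ)/def2-SVP in the gas phase.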